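In `C[N+:1](C)([C@H:2](c1ccccn1)[CH:4]=[CH2:9])[O-:6]>>C[N:1](C)[O:6][CH2:9]/[CH:4]=[CH:2]/c1ccccn1`, C9-O6 has to be made and C2-N1 has to be broken.

As drawn, from left to right, this step is a [2,3]-Meisenheimer rearrangement of an allylic amine oxide.

The molecule on the left is a tertiary amine oxide. Its nitrogen, N1, carries a formal plus charge and its oxygen, O6, a formal minus charge. Besides O6 and C2, N1 bears two methyl groups. C2 is a stereocentre: it holds N1, a hydrogen, C4 and a pyridine ring, joined through the ring carbon next to the ring nitrogen. C4 is double-bonded to C9, a methylene end.

The molecule on the right is neutral, an ether of a hydroxylamine, with both formal charges gone. The new bond C9-O6 ties the oxygen to that methylene end, and C9 becomes a saturated carbon. C2-N1 is lost, which leaves N1 with its two methyl groups and O6. Within the carbon chain, C9-C4 drops to a single bond and C4-C2 rises to a double bond. This new alkene is drawn with the E geometry, with the pyridine ring on C2 and C9 on C4 across the double bond from each other. C2, a stereocentre on the left, is an alkene carbon on the right.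

Throughout this class one molecule becomes another; each reaction energy is the difference between the reactant and the product, each at its lowest located minimum: what the product side has, less what the reactant side has; the geometries, the harmonic frequencies and the energies all come from one level, B3LYP-D3(BJ)/def2-SVP in the gas phase; each species counts as an ideal gas at 1 atm, 298.15 K; what is called the entropy term is minus the temperature times the change of entropy: plus where entropy is lost, minus where it is gained.

The electronic reaction energy of this step, -18.2 kcal/mol, becomes -20.2 kcal/mol in free energy: the correction amounts to -2.0 kcal/mol.

-2.0 kcal/mol is the entropy term by itself: with the count of molecules unchanged, translation carries over and rotation nearly so.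

Whatever the class, over 17,607 computed steps in which one molecule becomes another, the largest with 26 non-hydrogen atoms, the corrections centre on a median of +0.1 kcal/mol, with four in five between -1.6 kcal/mol and +3.1 kcal/mol; for any such step of a class not counted here the rule by the count of molecules lets the electronic reaction energy stand as the estimate; margin 3.0 kcal/mol.

Within the class, over 91 counted steps, the correction has its median at -1.8 kcal/mol; -2.5 kcal/mol to -1.0 kcal/mol holds four of five; this step's own correction lies inside that range.

For a further step of the class: take 1.8 kcal/mol off its electronic reaction energy to obtain the one in free energy; margin 0.8 kcal/mol, the greatest distance from the median inside that range; at least four in five of the counted steps lie within it; the two margins come from how far the corrections scatter; the error of the level itself is in neither.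

This step by the count of molecules: -18.2 kcal/mol unchanged, against -20.2 kcal/mol from the calculation, a gap of 2.0 kcal/mol, inside the count's margin of 3.0 kcal/mol.

By the class's median, -18.2 kcal/mol less 1.8 kcal/mol, the estimate for this step is -20.0 kcal/mol: a gap of 0.2 kcal/mol to the computed -20.2 kcal/mol, inside the class's margin of 0.8 kcal/mol; on this step the class's rule is the closer of the two.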